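Look at the two molecules with me before any energy comes up. The first is `Cl[c:6]1o[cH:3][cH:7][cH:8]1`, a five-membered ring holding one oxygen. You see a chlorine on C6, right beside that oxygen, while C3, on the other side of the oxygen, carries only a hydrogen. C7 and C8 lie between them. The second molecule is `COC(=O)[C:5](Br)=[CH2:9]`. Here C5 bears both a bromine and the methyl ester group, and C9 is a plain methylene end.

What has to happen to reach `COC(=O)[C@@:5]1(Br)[C@@:6]2(Cl)O[C@H:3]([CH:7]=[CH:8]2)[CH2:9]1`? Two bonds form: C6-C5 is a new bond and C3-C9 is a new bond. Inside the old ring, C6-C8 drops to a single bond, C7-C3 drops to a single bond, and C8-C7 rises to a double bond. In the alkene, C5-C9 drops to a single bond. Notice which ends meet: the carbon with the chlorine joins the carbon with the bromine and the ester. At the saddle point the reacting atoms form a ring of six, and the approach is exo.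

How high is the barrier, and how much does the answer depend on the level you name? You need a convention to begin with: barriers are counted from the separated molecules; unless something else is named they are given in electronic energy, in the gas phase, at B3LYP-D3(BJ)/def2-SVP. The geometries were optimised at B3LYP-D3(BJ)/def2-SVP, and there the climb comes out as a barrier of 12.1 kcal/mol in electronic energy above the separated molecules at B3LYP-D3(BJ)/def2-SVP in the gas phase. What does the step give back? For the product side you get a -11.0 kcal/mol reaction energy in electronic energy between the separate, relaxed molecules of the two sides at B3LYP-D3(BJ)/def2-SVP in the gas phase.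

Now keep those geometries and take the other levels as single points on them, one name at a time. The calculation gives a barrier of 23.2 kcal/mol in electronic energy above the separated molecules at B3LYP/6-31G(d)//B3LYP-D3(BJ)/def2-SVP in the gas phase. How does that stand beside the starting value? Set against B3LYP-D3(BJ)/def2-SVP, B3LYP/6-31G(d)//B3LYP-D3(BJ)/def2-SVP raises the barrier, counted from the separated molecules, by 11.1 kcal/mol, both in electronic energy in the gas phase. Next on our list you find a barrier of 12.0 kcal/mol in electronic energy above the separated molecules at B3LYP-D3(BJ)/6-31G(d)//B3LYP-D3(BJ)/def2-SVP in the gas phase. As for the shift, set against B3LYP-D3(BJ)/def2-SVP, B3LYP-D3(BJ)/6-31G(d)//B3LYP-D3(BJ)/def2-SVP moves the barrier, counted from the separated molecules, by 0.1 kcal/mol, which counts as about the same, both in electronic energy in the gas phase. Then comes a barrier of 16.2 kcal/mol in electronic energy above the separated molecules at B3LYP-D3(BJ)/def2-TZVP//B3LYP-D3(BJ)/def2-SVP in the gas phase. In this case, set against B3LYP-D3(BJ)/def2-SVP, B3LYP-D3(BJ)/def2-TZVP//B3LYP-D3(BJ)/def2-SVP raises the barrier, counted from the separated molecules, by 4.2 kcal/mol, both in electronic energy in the gas phase. One name is left, and on the same geometries you obtain a barrier of 17.8 kcal/mol in electronic energy above the separated molecules at ωB97M-V/def2-TZVP//B3LYP-D3(BJ)/def2-SVP in the gas phase. For the comparison, set against B3LYP-D3(BJ)/def2-SVP, ωB97M-V/def2-TZVP//B3LYP-D3(BJ)/def2-SVP raises the barrier, counted from the separated molecules, by 5.7 kcal/mol, both in electronic energy in the gas phase.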